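`[c:8]1([n:6]cc[n:1][c:5]1-[c:7]1[c:9]([O:11]Cc2ccccc2)ccc(Cl)[cH:10]1)-[c:2]1[cH:3]ccc(c1)C(O)=O`

The bond C5-C7 is the part that moves, and it joins a pyrazine ring to a benzene ring carrying a benzyloxy group and a chlorine. The whole molecule is `[c:8]1([n:6]cc[n:1][c:5]1-[c:7]1[c:9]([O:11]Cc2ccccc2)ccc(Cl)[cH:10]1)-[c:2]1[cH:3]ccc(c1)C(O)=O`. What happens here is the passage of two joined aromatic rings through a common plane. Next to the axis, C9 bears an ether oxygen, C10 bears a hydrogen, C8 bears an aryl ring and N1 is bare. Both energies and geometries were obtained with a neural network potential named OrbMol v2. The aryl on C8 is a benzoic acid ring, joined through C2, with the acid group meta to that link. The benzyl arm hangs from O11, and the chlorine sits on the carbon bonded to C10. In the flat form C8 lines up with C10, and N1 with C9. Only this passage was computed, not the one that brings C8 past C9.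

Looking at the drawing alone, the forecaster judged that the flat form in question was the less crowded of the pair, with the big aryl on C8 facing only the small H10. At the start, the forecaster pictured the moving ring well twisted, pushed by that neighbouring aryl much as in a crowded terphenyl, while the oxygen lone pairs disliked the lone pair on N1. The forecaster saw two costs in going flat: H10 pressing into the aryl on C8, and O11 meeting N1 with no hydrogen to soften the contact. The forecaster thought the aryl on C8 could relieve the first by turning almost perpendicular and leaning away, with H10 meeting its face and ipso carbon. The benzyl arm could point away from the second contact, the forecaster reasoned, and splaying angles at C5 and C7 could absorb part of the strain. Neither contact looked to the forecaster like a severe meeting of two large groups, though the costs added up and the conjugation gained when flat offset only a little. The forecaster therefore committed to a low barrier and a moderate starting twist.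

How wide is the twist along the path? The angle between the two ring planes reads 6° at the saddle point, against about 65° in the form it leaves and about 65° in the form it reaches. On the twist at the start the forecaster offered 52°, which is about 13° too narrow. What does the turn cost? The zero is the first minimum, in gas-phase electronic energy, where nothing else is named. The turn climbs a barrier of 14.4 kcal/mol in electronic energy, with a barrier of 14.6 kcal/mol in free energy at 298 K, low modes after Grimme beside it. The path started from one starting conformer. On the barrier in electronic energy the forecaster gave 7.0 kcal/mol, which is 7.4 kcal/mol too low. The potential was fitted to ωB97M-V/def2-TZVPD. Now for the contacts the forecaster named. At the transition state, where C8 meets C10, C2···H10 is down to 2.19 Å. Where N1 passes C9, N1···O11 closes to 2.56 Å in the transition state. Look next at the hinge. In the form it leaves the angle C8-C5-C7 is 122°, at the transition state 126°, in the form it reaches 122°. The dihedral angle C8-C5-C7-C9 measures -174° at the transition state. C2-C8 turns as well on the way. End minus start is 0.6 kcal/mol in electronic energy, too little to call one the lower. In free energy at 298 K, the end minus the start is 0.5 kcal/mol.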